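Which bonds have to be made and broken when `C[C@@H:7]1[C:2](=O)[CH:9]=[C:3]1Cl>>C/[CH:7]=[C:3](/Cl)[CH:9]=[C:2]=O` runs from left to right?

Let us go through them in turn. C2-C7 has to break, and that is the one bond lost in this step; no bond forms between atoms that were unbonded in the reactant. Three other bonds change their order: C2-C9 rises to a double bond, C3-C7 rises to a double bond, and C9-C3 drops to a single bond.

As drawn, from left to right, this step is an electrocyclic ring opening of a cyclobutenone to a vinylketene.

Now look at what sits on each of these atoms in the structure on the left. It has a four-membered ring of carbon atoms, and going around it you meet C7, C2, C9 and C3, with C3 joined back to C7. C2 is the carbonyl carbon and bears the oxygen. C9 bears one hydrogen and is joined to C3 by the double bond of the ring. C3 bears the chlorine. C7 bears a methyl group and one hydrogen, and it is a stereocentre, drawn with one definite configuration. The bond that breaks therefore joins the carbonyl carbon to the stereocentre. The oxygen, the chlorine and the methyl group stay on their atoms, and none of their bonds is among those that change.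

On the right, the ring is gone and the four carbons form an open chain in the order C7, C3, C9, C2. C2 now bears two double bonds, one to C9 and one to the oxygen. C7 is a stereocentre no longer: it is a doubly bonded carbon, and across its double bond to C3 the methyl group and the chlorine are drawn trans.

B3LYP-D3(BJ)/def2-SVP, gas phase, for energies, geometries and harmonic frequencies alike; in this class one molecule passes through the saddle point, and both barriers count from the reactant at its lowest located minimum.

Added here is the change in zero-point energy, the energy that a molecule's vibrations keep even at absolute zero.

In electronic energy 26.7 kcal/mol, with zero-point energy 25.0 kcal/mol: this reaction's correction comes to -1.7 kcal/mol.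

Four in five of 606 counted reactions of the class show a correction from -1.9 kcal/mol to -1.5 kcal/mol, median -1.7 kcal/mol.

Among these reactions a correction of -1.7 kcal/mol brought the electronic barrier to the one with zero-point energy, within a margin of 0.2 kcal/mol, in at least four cases in five.

26.7 kcal/mol less 1.7 kcal/mol leaves 25.0 kcal/mol; computed: 25.0 kcal/mol; the gap, 0.0 kcal/mol, lies inside the margin.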